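`C[C:6](=O)[CH2:4]/[C:9](N)=[CH:3]\O`

C6-C3 has to form and C4-C6 has to break in this step: `C[C:6](=O)[CH2:4]/[C:9](N)=[CH:3]\O>>C[C:6](=O)[CH:3](O)[C:9](N)=[CH2:4]`. A class means here the same pattern of bonds that form, break or change their order, between the same elements; its members are steps of two public data sets, computed anew.

What are you looking at on the left? An open chain of five carbons. At one end stands a methyl group, bonded to C6, the carbonyl carbon of an acetyl group. C6 is joined to C4, a methylene carbon with two hydrogens, and C4 is joined to C9. C9 bears an amino group and is doubly bonded to C3, and C3 carries a hydroxyl group and one hydrogen.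

Which atoms react? Four carbons: C6, C4, C9 and C3. And what happens to their bonds? C4-C6 breaks and C6-C3 forms, which takes the acetyl group from C4 to C3. In the same step C4-C9 rises to a double bond and C9-C3 drops to a single bond. At the saddle point the reacting atoms C6, C4, C9 and C3 form a ring of four atoms.

What about the groups on those atoms? The methyl group and the carbonyl oxygen remain on C6, the amino group on C9, and the hydroxyl group on C3. No hydrogen changes its carbon either.

What is new in the product, then? C3 now bears the acetyl group beside its hydroxyl group and its hydrogen, and C4 is a terminal methylene carbon, doubly bonded to C9.

Gas phase, electronic energies, barriers from the minimum at the reactant end of the path; the geometries come from B3LYP-D3(BJ)/def2-SVP. At M06-2X/def2-TZVP this step's barrier is 47.0 kcal/mol, at ωB97M-V/def2-TZVP 46.9 kcal/mol: a move by -0.1 kcal/mol. That move has a median of +0.4 kcal/mol in its class (808 steps computed alike) and runs from -1.1 kcal/mol to +2.2 kcal/mol in eight of ten: this step lies inside that span. The class's median move, +0.4 kcal/mol, is small: what counts on a next step of this class computed alike is the allowance: the barrier at M06-2X/def2-TZVP with the median added came within 1.8 kcal/mol of the barrier at ωB97M-V/def2-TZVP in eight of ten or more of these steps. For this step the sum is 47.4 kcal/mol and the barrier at ωB97M-V/def2-TZVP 46.9 kcal/mol: 0.5 kcal/mol apart, within the allowance; with nothing added the two barriers lie 0.1 kcal/mol apart; this step is one of the 808 steps counted.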